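Here is the drawing: `[N:8]1(C)[C@H](CC[C@H]1c1onc(C)c1)CC(OC)=O.[CH2:9](C=C)[Br:1]>>C=C[CH2:9][N@+:8]1(C)[C@@H](CC(=O)OC)CC[C@H]1c1cc(C)no1.[Br-:1]`. The substrate holds a five-membered ring with one nitrogen. That nitrogen, N8, carries a methyl group, and its two ring neighbours are carbons with a substituent each: one bears a side chain ending in a methyl ester, the other a methyl-substituted isoxazole. In the allyl bromide, C9 carries Br1 and sits next to the vinyl group. Across the arrow N8-C9 forms and C9-Br1 breaks; in the product N8 bears four carbons and a formal positive charge, and bromide stands alone as an ion.

As drawn, the step is an SN2 attack on an alkyl halide by a tertiary amine.

How high is the barrier of this step? Does one figure say it all, or does the answer shift with the kind of energy and with the zero of the count?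

Gas-phase electronic energy is meant, counted from the isolated molecules, if nothing else is said. The source of both geometries and energies is OrbMol v2, which is a neural network potential. The step as drawn comes with a barrier of 18.9 kcal/mol above the separate molecules, in electronic energy. The path was followed from a single initial conformer.

The next figure calls for a word on the soft vibrations. The treatment after Grimme gives each vibration an entropy between that of a harmonic oscillator and that of a free rotor, the softer the vibration the closer to the rotor, while zero-point energy and enthalpy stay harmonic. On the scale of free energy (1 atm, 298 K, low modes treated after Grimme), the barrier from the separated molecules stands 14.9 kcal/mol higher than in electronic energy. The step now shows a barrier of 33.8 kcal/mol above the isolated molecules, in free energy.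

From where is the barrier counted, with two partners in play? The two molecules can be taken as separate, or as the unit they form when they lie in contact. The saddle point also shows a barrier of 23.8 kcal/mol above the complex of both partners, in electronic energy. The electronic barrier is 4.9 kcal/mol higher from the partners' complex than from the separate molecules. Beside these stands a barrier of 26.3 kcal/mol above the complex of the two partners, in free energy. The potential was fitted to ωB97M-V with def2-TZVPD.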